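What exactly do I mean when I say "the barrier" of this step?

Start with the molecules. The step as drawn is `c1coc([C:8]#[CH:4])c1.C[S:9][OH:7]>>C[S@:9](/[CH:4]=[CH:8]/c1ccco1)=[O:7]`. On the left, C8 bears a furan ring and C4, at the end of the alkyne, bears its own hydrogen; S9 carries a methyl group and O7, and O7 carries H7. On the right, S9 stands on C4, the former H7 stands on C8, the C4-C8 triple bond has become a double bond, and O7 is doubly bonded to S9. So the C8-H7 and C4-S9 bonds form and the O7-H7 bond breaks.

The step drawn here, read from left to right, is a syn addition of a sulfenic acid to an alkyne over five centres, giving the vinyl sulfoxide.

How high is the saddle point on this path? In which kind of energy is it counted, and from which zero? Take those questions in turn.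

Begin with one convention: unless the sentence names something else, read every energy as electronic energy at ωB97M-V/def2-TZVP on geometries from B3LYP-D3(BJ)/def2-SVP in the gas phase and every barrier as measured from the separated molecules. The calculation gives an 11.6 kcal/mol barrier at ωB97M-V/def2-TZVP//B3LYP-D3(BJ)/def2-SVP in the gas phase, in electronic energy, above the separated molecules.

Now walk through the kinds of energy. Next comes a 10.9 kcal/mol barrier at ωB97M-V/def2-TZVP//B3LYP-D3(BJ)/def2-SVP in the gas phase, in electronic energy with zero-point energy, above the separated molecules. Enthalpy brings a 10.2 kcal/mol barrier at ωB97M-V/def2-TZVP//B3LYP-D3(BJ)/def2-SVP in the gas phase, in enthalpy, above the separated molecules. The step then shows a 23.1 kcal/mol barrier at ωB97M-V/def2-TZVP//B3LYP-D3(BJ)/def2-SVP in the gas phase, in free energy (harmonic, 1 atm), above the separated molecules.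

The treatment of low modes after Grimme gives each vibration an entropy between that of a harmonic oscillator and that of a free rotor, closer to the rotor the softer the vibration, while zero-point energy and enthalpy stay harmonic. That treatment yields a 23.8 kcal/mol barrier at ωB97M-V/def2-TZVP//B3LYP-D3(BJ)/def2-SVP in the gas phase, in free energy (low modes after Grimme, 1 atm), above the separated molecules.

The standard state remains. Here the same saddle point carries a 21.2 kcal/mol barrier at ωB97M-V/def2-TZVP//B3LYP-D3(BJ)/def2-SVP in the gas phase, in free energy (harmonic, 1 M), above the separated molecules. Its companion is a 21.9 kcal/mol barrier at ωB97M-V/def2-TZVP//B3LYP-D3(BJ)/def2-SVP in the gas phase, in free energy (low modes after Grimme, 1 M), above the separated molecules.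

All of these count from the separated molecules. The two partners can also meet in a complex, the minimum at the reactant end of the path. What happens when that minimum is the zero? The answer in the bare energy is a 17.0 kcal/mol barrier at ωB97M-V/def2-TZVP//B3LYP-D3(BJ)/def2-SVP in the gas phase, in electronic energy, above the complex of the two partners. Its partner figure is a 19.2 kcal/mol barrier at ωB97M-V/def2-TZVP//B3LYP-D3(BJ)/def2-SVP in the gas phase, in free energy (harmonic, 1 M), above the complex of the two partners. Counted from the complex of the two partners the barrier in electronic energy at B3LYP-D3(BJ)/def2-SVP in the gas phase is 7.6 kcal/mol higher than counted from the separated molecules. The depth of the complex is no sharp number here: in a double-zeta basis close partners borrow each other's basis functions, and that lowers both the complex and the transition state by a few kcal/mol against the separated molecules.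

Where does the step lead? The path has a reaction energy of -20.5 kcal/mol at B3LYP-D3(BJ)/def2-SVP in the gas phase, in electronic energy, between the minima at the two ends of the path. The step has a reaction energy of -27.6 kcal/mol at ωB97M-V/def2-TZVP//B3LYP-D3(BJ)/def2-SVP in the gas phase, in electronic energy, between the minima at the two ends of the path.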